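Look at what sits on the reacting atoms of this pair: `CCC[CH2:4][OH:7].C/[N:2]=[CH:3]/CC(F)(F)F>>CCC[CH:4]=[O:7].C[NH:2][CH2:3]CC(F)(F)F`. In the alcohol, C4 carries a propyl chain, H4 and O7, and O7 carries H7. In the imine, N2 carries a methyl group and a double bond to C3. C3 carries a methylene group, and the trifluoromethyl group sits on that methylene.

The step drawn here, read from left to right, is an uncatalysed transfer of two hydrogens from an alcohol to an imine.

Which bonds must change? Read across the arrow and you see H4 leave C4 for C3, and H7 leave O7 for N2. So H4-C4 and O7-H7 break, while H4-C3 and H7-N2 form. C4-O7 rises to a double bond, and C3-N2 drops to a single bond.

What could you say from the structures alone? The forecaster reasoned that a hydride shift between neutral molecules would be costly with no metal or acid to polarise the partners. It expected the trifluoromethyl group to make C3 a better hydride acceptor and so to ease the step. The forecaster reasoned that the nitrogen lone pair would attract H7. It expected H7-N2 to change before H4-C4, with H4 moving only then. The forecaster concluded that the transition state should be central. It expected the path to run in two stages through one saddle.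

Now to the path itself. What follows is electronic energy at B3LYP-D3(BJ)/def2-SVP in the gas phase, with each barrier counted from the complex of the two partners, wherever nothing else is named. The bond orders are of Wiberg's kind, in the IAO basis. Keep your eye on all four labels, H4-C3, H7-N2, H4-C4 and O7-H7, at this point of the climb: 25% of the way along the stretch of the path in which the bonds change, the electronic energy at B3LYP-D3(BJ)/def2-SVP in the gas phase lies 18.3 kcal/mol above the complex of the two partners; H4-C3 measures 1.76 Å (bond order 0.09), H7-N2 measures 1.50 Å (0.20), H4-C4 measures 1.12 Å (0.84), O7-H7 measures 1.01 Å (0.68).

Where does the transition state lie? The transition state is reached at 48% of the stretch of the path in which the bonds change. The blind forecast that the transition state would be central holds: early or late is judged here by the bond orders: on average the four forming and breaking bonds have come 50% of their way at the transition state (early under 40%, late over 60%), which makes it central; the place on the way, in per cent of the stretch, is a second measure.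

How high is the barrier? The calculation gives a barrier of 36.6 kcal/mol in electronic energy above the complex of the two partners at ωB97M-V/def2-TZVP//B3LYP-D3(BJ)/def2-SVP in the gas phase. The path itself has a barrier of 30.0 kcal/mol in electronic energy above the complex of the two partners at B3LYP-D3(BJ)/def2-SVP in the gas phase. The blind forecast of 33.0 kcal/mol for the barrier in electronic energy above the complex of the two partners at B3LYP-D3(BJ)/def2-SVP in the gas phase lies 3.0 kcal/mol over the calculated value.

And what of the sequence of H7-N2 and H4-C4? H7-N2 has made half of its change by 43% of the stretch of the path in which the bonds change, and H4-C4 has made half of its change by 54% of that stretch. The blind forecast that H7-N2 would change before H4-C4 along the path has the numbers leaning in its favour: they put H7-N2 ahead, though not by enough on every measure for a firm call. As to the shape of the path, the forecast that the path would run in two stages does not hold: the path has a single stage.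

Now read H4-C4 and O7-H7 at one more point, with H4-C3 and H7-N2 beside them: 97% of the way along the stretch of the path in which the bonds change, the electronic energy at B3LYP-D3(BJ)/def2-SVP in the gas phase lies 7.4 kcal/mol above the complex of the two partners; H4-C3 measures 1.12 Å (bond order 0.86), H7-N2 measures 1.02 Å (0.85), H4-C4 measures 1.91 Å (0.06), O7-H7 measures 1.79 Å (0.05).

The path goes on beyond the point at 97% of that stretch: the energy there is still 9.9 kcal/mol above the minimum at the product end of the path. The step has a -2.5 kcal/mol reaction energy in electronic energy between the minima at the two ends of the path at B3LYP-D3(BJ)/def2-SVP in the gas phase.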